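`FC(F)[C:10]1=[CH:9][C:3](=[O:5])[C:6](=[O:4])[O:8]1>>FC(F)[C:10]([CH:9]=[C:3]=[O:5])=[O:8].[C-:6]#[O+:4]`

`c1cncc([C:10]2=[CH:9][C:3](=[O:5])[C:6](=[O:4])[O:8]2)c1>>c1cncc([C:10]([CH:9]=[C:3]=[O:5])=[O:8])c1.[C-:6]#[O+:4]`

As drawn, from left to right, either reaction is a loss of carbon monoxide from a furan-2,3-dione to an alpha-oxoketene.

One change separates the two structures: the group on C10, which is difluoromethyl in the difluoromethyl member and 3-pyridyl in the 3-pyridyl member. The difluoromethyl group is one carbon carrying two fluorines and a hydrogen; the 3-pyridyl group is a six-membered ring with one nitrogen, attached through a ring carbon with one carbon between it and that nitrogen. Everything else is common to both. Each reactant has a five-membered ring of four carbons and one oxygen. Going round it: C10 is double-bonded to C9, C9 carries a hydrogen and is bonded to C3, C3 holds O5 as a ketone, C6 holds O4 as the ester carbonyl, and O8 links back to C10. In both members O8-C6 breaks and C6-C3 breaks, and no new bond joins two atoms that were apart. C6 leaves with O4, and C6-O4 rises to a triple bond. In the open chain that remains, O8-C10 rises to a double bond, C9-C10 drops to a single bond and C3-C9 rises to a double bond. The changed group stays on C10, with its own bonds untouched. C10 is no end of a breaking bond; it sits next to O8, which is one. The products are carbon monoxide and the alpha-oxoketene, a chain with the group on the ketone carbon C10, then C9, then the ketene end C3 and O5.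

The numbers compared are electronic energies at B3LYP-D3(BJ)/def2-SVP; each structure is the one optimised in the gas phase, with the solvent model added by a single-point calculation; no lower barrier is named where the two lie within 1.0 kcal/mol; the zero of both barriers is the reactant at its lowest located minimum.

The difluoromethyl member comes to a barrier of 23.9 kcal/mol in the gas phase, the 3-pyridyl member to one of 27.8 kcal/mol: the difluoromethyl member has the lower barrier, by 3.9 kcal/mol.

In a conductor-like polarizable continuum model of toluene one finds a barrier of 25.4 kcal/mol for the difluoromethyl member and of 29.6 kcal/mol for the 3-pyridyl member; between the two lies a gap of 4.2 kcal/mol, the difluoromethyl member being the lower.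

The difluoromethyl member's barrier moves by +1.5 kcal/mol from the gas phase to the conductor-like model of toluene, the 3-pyridyl member's by +1.8 kcal/mol; taken as the 3-pyridyl member's barrier less the difluoromethyl member's, the gap is +3.9 kcal/mol in the gas phase and +4.2 kcal/mol in the conductor-like model of toluene, a move of 0.3 kcal/mol.

With 345 pairs of 238 reactions of this class counted, a gap moves by 0.2 kcal/mol in the median where a barrier moves by 1.6 kcal/mol (sizes alone), and by 0.5 kcal/mol or less in eight pairs of ten; where the gap is called in the gas phase, in 196 pairs, the order holds in the conductor-like model of toluene in 185, turns in none and is too close to call in 11; this pair is among those counted.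

For a further pair of this class, the estimate of the gap in the conductor-like model of toluene is the gap in the gas phase, to within 0.5 kcal/mol in eight cases of ten; the barriers themselves move at least twice as far: 1.6 kcal/mol in the median against 0.2 kcal/mol; how true the continuum model is lies outside these numbers.

This pair's own move of the gap, 0.3 kcal/mol, lies within the 0.5 kcal/mol that covers eight cases of ten; the pair's order holds: the difluoromethyl member has the lower barrier in the gas phase and in the conductor-like model of toluene.

How often such an estimate holds was counted on some computed cases of the class; for further cases it may hold less often.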